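`c1c[n:9][c:2]([N:3]=[N+:8]=[N-:5])cn1>>c1c[n:9]2[n:5][n:8][n:3][c:2]2cn1`

`Clc1c[n:9][c:2]([N:3]=[N+:8]=[N-:5])cn1>>Clc1c[n:9]2[n:5][n:8][n:3][c:2]2cn1`

As drawn, from left to right, either reaction is an azide-tetrazole ring closure.

One swap separates the two drawings: on a single ring carbon the hydrogen member has a hydrogen atom and the chloro member has a chlorine atom. Everything else in the drawings is identical. Each reactant is a pyrazine, a six-membered ring with two nitrogens facing each other across it, and it carries an azide group on one ring carbon. In the labels, C2 holds the azide chain through N3, and the chain runs N3, N8, N5, with N8 drawn positive and N5 drawn negative at the free end. N9 is the ring nitrogen bonded to C2. In both reactions one new bond forms, N9-N5, from the free end of the chain to that ring nitrogen, and nothing breaks as drawn. The products carry no formal charges. The carbon holding the chlorine atom is neither a reacting atom nor bonded to one: it stands across the ring from C2, with one ring carbon between it and N9. Each product has a five-membered ring of four nitrogens and one carbon fused to the six-membered ring. The atoms shared by the two rings are C2 and N9.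

Both members' barriers are counted from the reactant at its lowest located minimum; every barrier below is computed at B3LYP-D3(BJ)/def2-SVP in the gas phase; both kinds of energy rest on the geometries computed at B3LYP-D3(BJ)/def2-SVP, and the harmonic frequencies are computed there too; gaps of 1.0 kcal/mol or less are left uncalled; for the free energies every molecule counts as an ideal gas at 1 atm and 298.15 K.

The hydrogen member comes to a barrier of 21.6 kcal/mol in electronic energy, the chloro member to one of 23.2 kcal/mol; between the two lies a gap of 1.6 kcal/mol, the hydrogen member being the lower.

In free energy the barrier is 21.9 kcal/mol for the hydrogen member and 23.6 kcal/mol for the chloro member, a gap of 1.7 kcal/mol with the hydrogen member as the lower.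

With the change of the kind of energy the hydrogen member's barrier moves by +0.3 kcal/mol and the chloro member's by +0.4 kcal/mol: the gap (the chloro member's barrier less the hydrogen member's) goes from +1.6 kcal/mol to +1.7 kcal/mol and so moves by 0.1 kcal/mol.

Over 424 counted pairs, made of 368 reactions of this class, 0.3 kcal/mol is the median size of a barrier's move and 0.1 kcal/mol that of a gap's; eight of ten gaps move by 0.3 kcal/mol or less; counted over the 82 pairs whose gap is called in electronic energy: the same order in free energy in 79, the other order in none, too close to call in 3; the count takes in this pair too.

Where a further pair of the class comes in, the gap in free energy is estimated as the gap in electronic energy, plus or minus 0.3 kcal/mol in eight cases of ten; a single barrier is another matter: its median move, 0.3 kcal/mol, is at least twice the gap's, 0.1 kcal/mol; none of these numbers says how accurate the harmonic treatment is.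

This pair's gap moves by 0.1 kcal/mol, within the allowance of 0.3 kcal/mol; the hydrogen member has the lower barrier in electronic energy and in free energy alike: the order holds.

How often such an estimate holds was counted on some computed cases of the class; for further cases it may hold less often.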